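`COC(=O)C[c:8]1[n:4][n:3](C)[c:1](=O)[o:6]1`

I look at the groups first. N3 carries a methyl group. C8 carries a methylene, and that methylene leads on to a methyl ester. C1 carries a carbonyl oxygen. O6 links C1 to C8, and N4 links C8 to N3. The ring has five atoms.

Here is the step as drawn: `COC(=O)C[c:8]1[n:4][n:3](C)[c:1](=O)[o:6]1>>COC(=O)C[C:8]#[N+:4][N-:3]C.O=[C:1]=[O:6]`.

I read off what changes. C8-O6 breaks. N3-C1 breaks. C1 leaves with O6 and the carbonyl oxygen. C8, N4 and N3 stay behind as a chain, with a positive charge on N4 and a negative charge on N3.

The step drawn here, read from left to right, is a loss of carbon dioxide from a 1,3,4-oxadiazol-2(3H)-one to a nitrile imine.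

What would this cost? One would expect carbon dioxide to supply the driving force. The forecaster thought the ring would lose the delocalization running through its two nitrogens, its oxygen and its carbonyl. It reasoned that the nitrile imine would be a high-energy species with separated charges. The forecaster judged that the methyl group on N3 would help the negative nitrogen only slightly. It assumed that the methylene on C8 would keep the ester from conjugating with the dipole. The forecaster concluded that the new double bond of carbon dioxide would repay only part of the bond cost. It expected the step to be uphill overall. It expected the barrier to exceed that reaction energy because the fragments would not yet be relaxed at the transition state.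

Now I commit to numbers. I pin down my terms: barriers are counted from the reactant at its lowest located minimum; unless something else is named they are given in electronic energy, in the gas phase, at ωB97M-V/def2-TZVP//B3LYP-D3(BJ)/def2-SVP.

The calculation gives a barrier of 62.1 kcal/mol in electronic energy above the reactant at its lowest located minimum at ωB97M-V/def2-TZVP//B3LYP-D3(BJ)/def2-SVP in the gas phase.

The blind forecast of 43.0 kcal/mol for the barrier in electronic energy above the reactant at its lowest located minimum at ωB97M-V/def2-TZVP//B3LYP-D3(BJ)/def2-SVP in the gas phase was 19.1 kcal/mol too low.

Now I hold the geometries still and change the method. On the geometries optimised at B3LYP-D3(BJ)/def2-SVP, the saddle point's and those of the minima on both sides, the barrier in electronic energy above the reactant at its lowest located minimum in the gas phase comes to 56.3 kcal/mol at B3LYP-D3(BJ)/def2-SVP, 56.9 kcal/mol at B3LYP/6-31G(d), 63.3 kcal/mol at ωB97X-D/def2-SVP and 62.1 kcal/mol at ωB97M-V/def2-TZVP.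

I take the shifts one at a time. Set against B3LYP-D3(BJ)/def2-SVP, B3LYP/6-31G(d)//B3LYP-D3(BJ)/def2-SVP moves the barrier, counted from the reactant at its lowest located minimum, by 0.6 kcal/mol, which counts as about the same, both in electronic energy in the gas phase. Then the second comparison: set against B3LYP-D3(BJ)/def2-SVP, ωB97X-D/def2-SVP//B3LYP-D3(BJ)/def2-SVP raises the barrier, counted from the reactant at its lowest located minimum, by 7.0 kcal/mol, both in electronic energy in the gas phase.

The medium comes last. I try four continuum models. Going from the gas phase to a conductor-like polarizable continuum model of acetonitrile at B3LYP-D3(BJ)/def2-SVP, in electronic energy, lowers the barrier, counted from the reactant at its lowest located minimum, by 3.4 kcal/mol. Next, going from the gas phase to the SMD (solvation model based on density) continuum model of acetonitrile at B3LYP-D3(BJ)/def2-SVP, in electronic energy, lowers the barrier, counted from the reactant at its lowest located minimum, by 2.9 kcal/mol. I move to the other solvent. Going from the gas phase to a conductor-like polarizable continuum model of toluene at B3LYP-D3(BJ)/def2-SVP, in electronic energy, lowers the barrier, counted from the reactant at its lowest located minimum, by 1.8 kcal/mol. Finally, going from the gas phase to the SMD (solvation model based on density) continuum model of toluene at B3LYP-D3(BJ)/def2-SVP, in electronic energy, lowers the barrier, counted from the reactant at its lowest located minimum, by 1.6 kcal/mol.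

That leaves where the step leads. I get a reaction energy of 40.2 kcal/mol in electronic energy between the minima at the two ends of the path at B3LYP-D3(BJ)/def2-SVP in the gas phase. The path ends at a reaction energy of 46.4 kcal/mol in electronic energy between the minima at the two ends of the path at ωB97M-V/def2-TZVP//B3LYP-D3(BJ)/def2-SVP in the gas phase. The products stand at a reaction energy of 52.2 kcal/mol in electronic energy between the separate, relaxed molecules of the two sides at ωB97M-V/def2-TZVP//B3LYP-D3(BJ)/def2-SVP in the gas phase.

The blind forecast of 26.0 kcal/mol for the reaction energy in electronic energy between the separate, relaxed molecules of the two sides at ωB97M-V/def2-TZVP//B3LYP-D3(BJ)/def2-SVP in the gas phase was 26.2 kcal/mol too low.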